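The step as drawn is `[CH2:6]=[S+:3][O-:1].C[C:9](C)=[CH:8]c1cccnc1>>C[C:9]1(C)[O:1][S:3][CH2:6][C@@H:8]1c1cccnc1`. C9 carries two methyl groups, and its neighbour C8 carries one hydrogen and a pyridine ring, attached at a ring carbon that is separated from the ring nitrogen by one carbon. As drawn, from left to right, this step is a 1,3-dipolar cycloaddition of a sulfine (a thiocarbonyl oxide) to an alkene.

What does the sulfine offer at its reacting atoms? Its chain of three atoms runs from the methylene carbon C6, with two hydrogens, through S3 to O1. C6 is double-bonded to S3, S3 bears a formal positive charge and O1 a formal negative charge.

What does the alkene offer? Its double bond joins C9 and C8, with the groups named above as its only substituents.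

Which bonds are new on the product side? C6-C8 forms and joins the methylene end of the sulfine to the ring-bearing alkene carbon. O1-C9 forms and joins the oxygen to the carbon with the two methyl groups.

Which bonds are gone? No pair of atoms loses its link entirely. C8-C9 drops to a single bond, and C6-S3 drops to a single bond.

What is the product? It is one neutral molecule, with a saturated five-membered ring that runs C9, O1, S3, C6, C8 and holds one oxygen, one sulfur and three carbons. C8 is a stereocentre, drawn with one configuration.

The two levels differ in how the energy is computed, not in the structures: the geometries are those of B3LYP-D3(BJ)/def2-SVP; a reaction energy is the difference between the separate, relaxed molecules of the two sides; electronic energies in the gas phase are used throughout. For this step the calculation gives a reaction energy of -46.4 kcal/mol at B3LYP-D3(BJ)/def2-SVP and of -38.5 kcal/mol at ωB97M-V/def2-TZVP, a shift of +7.9 kcal/mol. For this class (512 counted steps), the same change of level shifts the reaction energy by +8.1 kcal/mol in the median, by +6.5 kcal/mol to +9.6 kcal/mol in eight of ten; this step, one of those counted, lies inside that span. With a further step of this class in hand, add 8.1 kcal/mol to the value at B3LYP-D3(BJ)/def2-SVP, and the result estimates that step's reaction energy at ωB97M-V/def2-TZVP, give or take 1.6 kcal/mol, that span's farthest reach from its median; such a margin covers the move from one level to the other and says nothing of the error left at the second. Worked on this step, -46.4 kcal/mol plus 8.1 kcal/mol makes -38.3 kcal/mol, against -38.5 kcal/mol at ωB97M-V/def2-TZVP; the difference, 0.2 kcal/mol, is inside the margin.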